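Look at the step in front of you: `C[C:1](C)=[S+:9][O-:2].C[C:4]#[C:3]C=O>>C[C:1]1(C)[S:9][O:2][C:4](C)=[C:3]1C=O`.

The step drawn here, read from left to right, is a 1,3-dipolar cycloaddition of a sulfine (a thiocarbonyl oxide) to an alkyne.

You have two bonds to make, C1-C3 and O2-C4. And what do you have to break? No bond between two atoms disappears outright. C1-S9, drawn double in the sulfine, drops to a single bond, and C3-C4, drawn triple in the alkyne, drops to a double bond.

What are the two molecules on the left? In the sulfine, C1 is the carbon end and carries two methyl groups. O2 is the oxygen end and carries the formal negative charge, and S9, between the two ends, carries the formal positive charge. The alkyne is a chain of four carbons: C4 carries a methyl group and C3 carries an aldehyde group.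

Which end meets which? The carbon end of the sulfine, C1, bonds to C3, the alkyne carbon with the aldehyde group. The oxygen end, O2, bonds to C4, the alkyne carbon with the methyl group.

And what stands on the right? You have one molecule, a ring of five atoms running C1, S9, O2, C4, C3. What has become of the formal charges? The product is drawn with none, on S9 or anywhere else.

For both reaction energies the reactant side's energy is taken off the product side's: a difference between the separate, relaxed molecules of the two sides; geometries, harmonic frequencies and energies are all computed at B3LYP-D3(BJ)/def2-SVP in the gas phase; throughout this class two molecules become one. For this step the calculation gives a reaction energy of -68.2 kcal/mol in electronic energy and of -63.5 kcal/mol with zero-point energy: its correction is +4.7 kcal/mol. Zero-point energy is what vibrations hold even at absolute zero; one molecule made from two has more vibrations than the two had together. Across all classes, over 22,029 computed steps in which two molecules become one (none larger than 28 non-hydrogen atoms), the middle one of the corrections is +4.5 kcal/mol; four in five stay between +3.4 kcal/mol and +5.6 kcal/mol; a step of an unknown class can go by this: add 4.5 kcal/mol to its electronic reaction energy, give or take 1.1 kcal/mol. That margin comes from the classes counted, most of them cycloadditions, and holds less often outside them. Set apart as this class, 679 counted steps show a median correction of +4.3 kcal/mol, with +3.8 kcal/mol to +4.8 kcal/mol for four in five; this step's own correction lies inside that range. The reaction energy with zero-point energy of a further step of this class is estimated by its electronic reaction energy plus 4.3 kcal/mol, the margin being 0.5 kcal/mol, that range's farthest reach from its median; both margins are on the correction between the two kinds of energy, neither on the level's own error. On this step the coarser rule gives -63.7 kcal/mol against -63.5 kcal/mol computed: 0.2 kcal/mol apart, inside the coarser rule's margin of 1.1 kcal/mol. By the class's median, -68.2 kcal/mol plus 4.3 kcal/mol, the estimate for this step is -63.9 kcal/mol: a gap of 0.4 kcal/mol to the computed -63.5 kcal/mol, inside the class's margin of 0.5 kcal/mol; of the two the rule by the count of molecules lands nearer. A basis as small as def2-SVP describes oxidised sulfur poorly. With the geometries unchanged, a better level, ωB97M-V/def2-TZVP, gives this step an electronic reaction energy of -56.3 kcal/mol.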